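Look at what sits on the reacting atoms in this step: `[N+](c1c(=O)oc2c(c(OCCCOc3ccccc3)ccc2)[c:5]1[O-:7])(=O)[O-].[CH3:4][Cl:6]>>c1(ccccc1)OCCCOc1cccc2c1[c:5]([O:7][CH3:4])c([N+]([O-])=O)c(=O)o2.[Cl-:6]`. You see O7 carrying the negative charge on the ring carbon C5. One neighbour of C5 bears the nitro group, and that carbon is bonded in turn to the ring carbonyl carbon. The other neighbour of C5 is a ring-fusion carbon, and next to it stands the carbon with the ether chain. At the other reacting centre, C4 is a methyl carbon carrying Cl6. Which bonds have to change? O7-C4 forms and C4-Cl6 breaks.

In kind, the step is a displacement of halide from an alkyl halide by an aryloxide.

What would you forecast from the structures alone? The forecaster reasoned that the charge on O7 would be spread through C5 into the nitro group and the lactone carbonyl, and that this anion would be a weak nucleophile. The step should then be about level in energy or uphill. The forecaster inferred that the transition state should be fairly late. It expected C4-Cl6 to be well stretched there and O7-C4 to be fairly short. The forecaster reasoned that the barrier should combine the cost of disturbing that spread of charge with the free-energy cost of bringing two molecules together.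

Now to the geometry. The chloromethane shows C4-Cl6 at 1.80 Å at the start of the path. The saddle point shows lengths of 1.86 Å for O7-C4 and 2.40 Å for C4-Cl6 at the saddle point. Beside these stands O7-C4 at 1.46 Å at the end of the path. On the forming bond, the blind guess of 1.91 Å for O7-C4 at the transition state was 0.05 Å too long. The forecast of 2.20 Å for C4-Cl6 ended up 0.20 Å too short.

GFN2-xTB provided both the charges and the Wiberg bond orders. Here you read O7-C4 with a bond order of 0.47 at the transition state, C4-Cl6 with a bond order of 0.38 and C5-O7 with a bond order of 1.39. Which partner gives electrons? The substrate has given up charge at the saddle point, and the chloromethane has taken up charge at the saddle point.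

How high is the climb? A neural network potential named OrbMol v2 supplied both geometries and energies. Numbers mean gas-phase free energy (298 K, 1 atm, Grimme's treatment of low modes), counted from the isolated molecules, unless said otherwise. The calculation gives this step a barrier of 27.8 kcal/mol. As to the height, the blind forecast of 28.0 kcal/mol for the barrier ended up 0.2 kcal/mol too high. Where does the step end? The computed result is a 27.5 kcal/mol reaction energy between the isolated, relaxed molecules of both sides. The path was followed from one initial conformer. The potential stands in for ωB97M-V/def2-TZVPD.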